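Groups at the reacting atoms to begin with. In the imine `CCC/[CH:9]=[N:7]/C` the carbon C9 carries a propyl chain and one hydrogen, the nitrogen N7 carries a methyl group and no hydrogen, and C9 and N7 are joined by a double bond. The amine borane `[BH3-:4][NH3+:5]` has no carbon at all: boron B4 carries three hydrogens, one of them H4, nitrogen N5 carries three hydrogens, one of them H5, and the two heavy atoms share a single bond, drawn with a formal negative charge on B4 and a formal positive charge on N5. The step as drawn is `[BH3-:4][NH3+:5].CCC/[CH:9]=[N:7]/C>>[BH2:4][NH2:5].CCC[CH2:9][NH:7]C`. The step drawn here, read from left to right, is a transfer of two hydrogens from an amine borane to an imine.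

Track the two hydrogens. H5 starts on N5 and ends on N7: H5-N5 breaks and H5-N7 forms. H4 starts on B4 and ends on C9: B4-H4 breaks and H4-C9 forms. That makes two bonds that break and two that form, with nitrogen handing its hydrogen to nitrogen and boron handing its hydrogen to carbon. C9-N7 drops to a single bond. The propyl chain on C9 and the methyl group on N7 stay where they are. New in the products: C9 bears two hydrogens, the former H4 and its original one, beside the propyl chain and N7, and N7 bears the former H5, the methyl group and C9, giving the secondary amine `CCCCNC`. The partner `[BH2:4][NH2:5]` keeps two hydrogens on each of B4 and N5 and is drawn with no formal charges.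

Gas phase, electronic energies, barriers from the separated molecules; the geometries come from B3LYP-D3(BJ)/def2-SVP. +1.5 kcal/mol: by so much this step's barrier moves from M06-2X/def2-TZVP, 10.3 kcal/mol, to ωB97M-V/def2-TZVP, 11.8 kcal/mol. Its class, 44 steps computed alike, has a median of +1.5 kcal/mol for that change, with eight of ten from +0.8 kcal/mol to +2.1 kcal/mol: this step lies inside that span. For a next step of this class computed alike: add the class's median to the barrier at M06-2X/def2-TZVP and allow for 0.7 kcal/mol: so near the sum came to the barrier at ωB97M-V/def2-TZVP in eight of ten or more of these steps. Held against this step: the sum, 11.8 kcal/mol, lies 0.0 kcal/mol from the barrier at ωB97M-V/def2-TZVP, 11.8 kcal/mol: inside the allowance.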